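`COc1cccc(CC[S@@H+:9][SiH2-:8])c1>>COc1cccc(CC[S:9][SiH3:8])c1`

`COc1ccc(CC[S@@H+:9][SiH2-:8])cc1>>COc1ccc(CC[S:9][SiH3:8])cc1`

Each of the two reactions drawn here, read from left to right, is a shift of a hydrogen from sulfur to silicon in the Lewis adduct of a silylene with a single thiol molecule, the second half of the insertion into the S-H bond, computed in the gas phase.

The 3-methoxyphenyl member and the 4-methoxyphenyl member share one reacting core. In each reactant, a chain of two methylene groups links a benzene ring to S9, a sulfur atom that also carries H9 and is joined to Si8, a silicon atom with two further hydrogens. S9 bears the formal positive charge and Si8 the formal negative charge. The thiol part of the adduct is an arylethyl thiol, and the silylene part is the silicon atom with its two hydrogens. In both reactions one bond forms, Si8-H9, and one breaks, S9-H9. S9 and Si8 are joined on both sides of the arrow. The one change lies on the ring: a methoxy group stands meta to the chain in the 3-methoxyphenyl member and para to it in the 4-methoxyphenyl member. This group sits on a ring carbon, on none of the reacting atoms and next to none of them, with the ring and the two methylene carbons between it and S9. Each product is a neutral sulfide: S9 carries the chain and Si8, and Si8 carries three hydrogens, the former H9 among them.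

Which barrier is the lower is said only for gaps over 1.0 kcal/mol; all barriers here come from one level, B3LYP-D3(BJ)/def2-SVP, in the gas phase; each structure is optimised at B3LYP-D3(BJ)/def2-SVP, and the harmonic frequencies are computed on it at the same level; the two barriers have the same kind of zero: the reactant at its lowest located minimum; 298.15 K and 1 atm, ideal gas, are the conditions of the free energies.

For the 3-methoxyphenyl member the barrier in electronic energy is 16.1 kcal/mol, for the 4-methoxyphenyl member it is 17.9 kcal/mol; between the two lies a gap of 1.8 kcal/mol, the 3-methoxyphenyl member being the lower.

In free energy one finds a barrier of 14.3 kcal/mol for the 3-methoxyphenyl member and of 15.4 kcal/mol for the 4-methoxyphenyl member: the 3-methoxyphenyl member has the lower barrier, by 1.1 kcal/mol.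

The 3-methoxyphenyl member's barrier moves by -1.8 kcal/mol from electronic energy to free energy, the 4-methoxyphenyl member's by -2.5 kcal/mol: the gap (the 4-methoxyphenyl member's barrier less the 3-methoxyphenyl member's) goes from +1.8 kcal/mol to +1.1 kcal/mol and so moves by 0.7 kcal/mol.

With 123 pairs of 117 reactions of this class counted, a gap moves by 0.4 kcal/mol in the median where a barrier moves by 2.3 kcal/mol (sizes alone), and by 0.9 kcal/mol or less in eight pairs of ten; the order that is called in electronic energy, in 50 pairs, stands in free energy in 41, is turned round in none and is too close to call in 9; the class's count takes in this pair too.

When a further pair of the class is taken up, take the gap in electronic energy as the estimate of the gap in free energy, usually to within 0.9 kcal/mol; a single barrier is another matter: its median move, 2.3 kcal/mol, is at least twice the gap's, 0.4 kcal/mol; these numbers leave aside how near the harmonic treatment comes to the truth.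

With 0.7 kcal/mol, the move of this pair's gap lies within the allowance of 0.9 kcal/mol; and the order stands: the lower barrier is the 3-methoxyphenyl member's in electronic energy and in free energy.

How often such an estimate holds was counted on some computed cases of the class; for further cases it may hold less often.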